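The methyl member: `C[C:1]#[N+:3][O-:8].c1coc([CH:2]=[O:7])n1>>C[C:1]1=[N:3][O:8][C@@H:2](c2ncco2)[O:7]1`

The hydrogen member: `[CH:1]#[N+:3][O-:8].c1coc([CH:2]=[O:7])n1>>c1coc([C@H:2]2[O:8][N:3]=[CH:1][O:7]2)n1`

As drawn, from left to right, either reaction is a 1,3-dipolar cycloaddition of a nitrile oxide to a carbonyl group.

Same in both: the carbonyl partner, an aldehyde whose formyl carbon C2 hangs on an oxazole ring, at the ring carbon between the ring nitrogen and the ring oxygen. C2 is double-bonded to O7 and keeps its hydrogen throughout. The other partner is a nitrile oxide: C1 triple-bonded to N3, with N3 carrying the formal plus charge and bound to O8, which carries the formal minus charge. Two bonds form, C1-O7 and O8-C2, and no bond breaks outright. As drawn, C1-N3 goes from triple to double, and O7-C2 drops to a single bond. Note for later: the one change between the two is the group on C1. The methyl member has a methyl group there, the hydrogen member a hydrogen atom. C1 takes on a new bond, so the varied group sits directly on a reacting atom. Each product is a neutral five-membered ring running C1, N3, O8, C2, O7, with the oxazole ring on C2. The varied group is still on C1 in each product.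

No structure is optimised anew for the other kind of energy: geometries and harmonic frequencies are those of B3LYP-D3(BJ)/def2-SVP; a gap is called only where it is larger than 1.0 kcal/mol; a barrier means, for both members, the height above the separated molecules; the numbers compared are barriers at B3LYP-D3(BJ)/def2-SVP in the gas phase; a free energy here means 298.15 K and an ideal gas at 1 atm for every molecule; from two separated molecules a barrier in free energy also counts the free motion that is lost when the two move as one at the saddle point, which the electronic energy leaves out.

In electronic energy one finds a barrier of 8.1 kcal/mol for the methyl member and of 12.4 kcal/mol for the hydrogen member: the methyl member has the lower barrier, by 4.3 kcal/mol.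

The barriers in free energy are 20.5 kcal/mol for the methyl member and 24.7 kcal/mol for the hydrogen member, a gap of 4.2 kcal/mol with the methyl member as the lower.

The barriers move by +12.4 kcal/mol for the methyl member and by +12.3 kcal/mol for the hydrogen member between electronic energy and free energy; taken as the hydrogen member's barrier less the methyl member's, the gap is +4.3 kcal/mol in electronic energy and +4.2 kcal/mol in free energy, a move of 0.1 kcal/mol.

For the 38 pairs counted in this class, which 39 reactions make up, a single barrier moves by a median of 13.4 kcal/mol, the gap of a pair by a median of 0.6 kcal/mol, signs left aside; eight of ten gaps stay within 1.4 kcal/mol; where the gap is called in electronic energy, in 33 pairs, the order holds in free energy in 28, turns in none and is too close to call in 5; this pair is among those counted.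

When a further pair of the class is taken up, what the gap is in electronic energy serves as the estimate in free energy, and eight of ten stay within 1.4 kcal/mol of that; a barrier by itself moves by 13.4 kcal/mol in the median, at least twice as far as a gap (0.6 kcal/mol); these numbers leave aside how near the harmonic treatment comes to the truth.

Worked on this pair: a move of 0.1 kcal/mol, within the allowance of 1.4 kcal/mol; and the order stands: the lower barrier is the methyl member's in electronic energy and in free energy.

How often such an estimate holds was counted on some computed cases of the class; for further cases it may hold less often.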